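The ring in which the bonds change has six reacting atoms at the saddle point of the step `Cl/[CH:1]=[CH:6]/[CH:3]=[CH2:8].FC(F)[CH:5]=[O:4]>>FC(F)[C@H:5]1[C@@H:1](Cl)[CH:6]=[CH:3][CH2:8][O:4]1`: C1, C6, C3, C8, O4 and C5. As drawn, from left to right, this step is a hetero-Diels-Alder reaction of a diene with a heterodienophile.

In the diene `[CH2:8]=[CH:3]/[CH:6]=[CH:1]/Cl`, C1 carries the chlorine atom and C8 is a methylene end. In the heterodienophile `[O:4]=[CH:5]C(F)F`, C5 carries the difluoromethyl group and is double-bonded to O4. Two bonds form: C1-C5 and C8-O4. In the drawn product, C1-C6 drops to a single bond, C3-C8 drops to a single bond, C5-O4 drops to a single bond, and C6-C3 rises to a double bond. The transition state is endo.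

The saddle point and the minima on both sides were optimised at B3LYP-D3(BJ)/def2-SVP in the gas phase. Every other level named here is a single point on those geometries. How high is the barrier at the geometry's own level? What do the other levels give on the same structures, and by how much does each number differ from the one at the geometry's own level?

Unless the sentence names something else, read every energy as electronic energy at B3LYP-D3(BJ)/def2-SVP in the gas phase and every barrier as measured from the separated molecules. The calculation gives the step a barrier of 15.9 kcal/mol in electronic energy above the separated molecules at B3LYP-D3(BJ)/def2-SVP in the gas phase. The opening single point yields a barrier of 23.9 kcal/mol in electronic energy above the separated molecules at B3LYP/6-31G(d)//B3LYP-D3(BJ)/def2-SVP in the gas phase. The next level brings a barrier of 18.9 kcal/mol in electronic energy above the separated molecules at PBE0-D3(BJ)/def2-TZVP//B3LYP-D3(BJ)/def2-SVP in the gas phase. Then come two levels that share a functional and differ in basis set. One of this pair has a barrier of 20.1 kcal/mol in electronic energy above the separated molecules at ωB97X-D/def2-SVP//B3LYP-D3(BJ)/def2-SVP in the gas phase. The other has a barrier of 25.3 kcal/mol in electronic energy above the separated molecules at ωB97X-D/def2-TZVP//B3LYP-D3(BJ)/def2-SVP in the gas phase. The series closes with a barrier of 22.9 kcal/mol in electronic energy above the separated molecules at ωB97M-V/def2-TZVP//B3LYP-D3(BJ)/def2-SVP in the gas phase.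

Now the reaction energies, level by level in the same order. The geometry's own level yields a reaction energy that comes to -29.7 kcal/mol in electronic energy between the separate, relaxed molecules of the two sides at B3LYP-D3(BJ)/def2-SVP in the gas phase. The opening single point has a reaction energy that comes to -22.9 kcal/mol in electronic energy between the separate, relaxed molecules of the two sides at B3LYP/6-31G(d)//B3LYP-D3(BJ)/def2-SVP in the gas phase. The next level brings a reaction energy that comes to -31.1 kcal/mol in electronic energy between the separate, relaxed molecules of the two sides at PBE0-D3(BJ)/def2-TZVP//B3LYP-D3(BJ)/def2-SVP in the gas phase. The pair that shares a functional has, on the one side, a reaction energy that comes to -34.3 kcal/mol in electronic energy between the separate, relaxed molecules of the two sides at ωB97X-D/def2-SVP//B3LYP-D3(BJ)/def2-SVP in the gas phase. On the other side stands a reaction energy that comes to -26.6 kcal/mol in electronic energy between the separate, relaxed molecules of the two sides at ωB97X-D/def2-TZVP//B3LYP-D3(BJ)/def2-SVP in the gas phase. The series closes with a reaction energy that comes to -29.4 kcal/mol in electronic energy between the separate, relaxed molecules of the two sides at ωB97M-V/def2-TZVP//B3LYP-D3(BJ)/def2-SVP in the gas phase.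

The shifts of the barrier remain, taken in the same order. To begin with, in electronic energy in the gas phase, the change from B3LYP-D3(BJ)/def2-SVP to B3LYP/6-31G(d)//B3LYP-D3(BJ)/def2-SVP raises the barrier, counted from the separated molecules, by 8.0 kcal/mol. Next, in electronic energy in the gas phase, the change from B3LYP-D3(BJ)/def2-SVP to PBE0-D3(BJ)/def2-TZVP//B3LYP-D3(BJ)/def2-SVP raises the barrier, counted from the separated molecules, by 3.0 kcal/mol. Within the pair that shares a functional, in electronic energy in the gas phase, the change from B3LYP-D3(BJ)/def2-SVP to ωB97X-D/def2-SVP//B3LYP-D3(BJ)/def2-SVP raises the barrier, counted from the separated molecules, by 4.2 kcal/mol. For the other of the pair, in electronic energy in the gas phase, the change from B3LYP-D3(BJ)/def2-SVP to ωB97X-D/def2-TZVP//B3LYP-D3(BJ)/def2-SVP raises the barrier, counted from the separated molecules, by 9.4 kcal/mol. Finally, in electronic energy in the gas phase, the change from B3LYP-D3(BJ)/def2-SVP to ωB97M-V/def2-TZVP//B3LYP-D3(BJ)/def2-SVP raises the barrier, counted from the separated molecules, by 7.0 kcal/mol.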